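`C[n:9]1[n:3][n:7][c:2](C2OCCO2)[n:6]1`

Take a look at the drawing with me. A methyl group sits on N9, and a dioxolane ring, joined through its acetal carbon, sits on C2. N3, N7 and N6 carry no group at all. Here is the step: `C[n:9]1[n:3][n:7][c:2](C2OCCO2)[n:6]1>>C[N-:9][N+:6]#[C:2]C1OCCO1.[N:3]#[N:7]`. The step drawn here, read from left to right, is a loss of dinitrogen from a 2,5-disubstituted tetrazole to a nitrile imine.

The tetrazole is a five-membered ring. Going round it, you meet N9, N3, N7, C2 and N6. Two bonds break, C2-N7 and N9-N3. N3 and N7 leave as dinitrogen, `N#N`, and the remaining atoms stay together as `C[N-][N+]#CC1OCCO1`.

What would you expect from these structures alone? The forecaster reasoned that both fragments would gain their full stabilisation only once the ring had largely opened, so the barrier should be high. The forecaster judged the methyl group and the acetal to be weak perturbations. The forecaster expected C2-N7 to change earlier than N9-N3. C2-N7 should have to lengthen most for the triple bond at C2 to develop. The forecaster reasoned that the methylated N9 would keep N9-N3 comparatively intact until late. The ring should have to be substantially dismantled before the fragments recover, so the transition state should lie late. The forecaster pictured a single stage through one transition state, with no intermediate plateau.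

Now let us walk the path. The level is B3LYP-D3(BJ)/def2-SVP in the gas phase and the energies are given in electronic energy, unless something else is named; a barrier is counted from the minimum at the reactant end of the path. Bond orders are Wiberg bond orders in the IAO basis. Keep your eye on N9-N3 and C2-N7: at 26% of the stretch of the path in which the bonds change the electronic energy at B3LYP-D3(BJ)/def2-SVP in the gas phase is 29.9 kcal/mol above the minimum at the reactant end of the path, with C2-N7 at 1.39 Å (bond order 1.17), N9-N3 at 1.84 Å (0.74). Do the two bonds change together or one after the other? The blind forecast that C2-N7 would change before N9-N3 along the path does not hold: along the path N9-N3 changes before C2-N7. Bond by bond, N9-N3 is half changed at 31% of the stretch of the path in which the bonds change, and C2-N7 is half changed at 54% of that stretch.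

Where does the transition state lie? The transition state comes at 61% of that stretch. The blind forecast that the transition state would be late holds: judged by how far the bond changes have come at the transition state, 70% on average (under 40% early, over 60% late), the transition state is late; the per cent of the stretch says where it lies on the way, which is another measure.

How high is the climb? The calculation yields a barrier in electronic energy above the minimum at the reactant end of the path at ωB97M-V/def2-TZVP//B3LYP-D3(BJ)/def2-SVP in the gas phase that comes to 52.0 kcal/mol. Beside it stands a barrier in electronic energy above the minimum at the reactant end of the path at B3LYP-D3(BJ)/def2-SVP in the gas phase that comes to 45.0 kcal/mol. The blind forecast of 44.0 kcal/mol for the barrier in electronic energy above the minimum at the reactant end of the path at B3LYP-D3(BJ)/def2-SVP in the gas phase lies 1.0 kcal/mol under the calculated value and counts as a hit.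

As for the shape of the path, the blind forecast that the path would run in one stage holds: the path has a single stage.

Now return to C2-N7 and N9-N3, beyond the transition state: at 97% of the stretch of the path in which the bonds change the electronic energy at B3LYP-D3(BJ)/def2-SVP in the gas phase is 34.4 kcal/mol above the minimum at the reactant end of the path, with C2-N7 at 2.40 Å (bond order 0.08), N9-N3 at 2.51 Å (0.08). The point at 97% of that stretch is not the path's end: its energy stands 9.9 kcal/mol above the minimum at the product end of the path. The step has a reaction energy of 24.5 kcal/mol in electronic energy between the minima at the two ends of the path at B3LYP-D3(BJ)/def2-SVP in the gas phase.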